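Start from the drawing, `C[C:2]([CH3:8])=[CH:1]/[CH:9]=[N:5]/c1cccc(C(F)(F)F)c1>>C[C:2](=[CH2:8])/[CH:1]=[CH:9]\[NH:5]c1cccc(C(F)(F)F)c1`: C2 carries two methyl groups, one of them labelled C8, and N5 carries a phenyl ring with a trifluoromethyl group meta to nitrogen. The step drawn here, read from left to right, is a [1,5] sigmatropic shift of hydrogen from a methyl group, cis to the imine carbon and facing the lone pair of nitrogen, to the nitrogen of a 1-azadiene, giving a dienamine. Reading the reactant along its chain: C8 is bonded to C2, C2 to C1 by a double bond, C1 to C9 by a single bond, and C9 to N5 by a double bond. C1 and C9 each carry one hydrogen. C8 carries three, and H8 is the one that moves. N5 has no hydrogen in the reactant; its neighbours are C9 and a ring carbon of the aryl group. Neither structure carries a formal charge. Two bonds to H8 are at stake: H8-C8 breaks and H8-N5 forms. Along the chain, C8-C2 rises to a double bond, C2-C1 drops to a single bond, C1-C9 rises to a double bond, and C9-N5 drops to a single bond. In the product C8 is a methylene end with two hydrogens, C2 bears that methylene, its remaining methyl group and C1, and N5 is an amine nitrogen bearing the former H8, C9 and the aryl ring, with C2 and N5 cis across the new double bond between C1 and C9. Electronic energies in the gas phase, barriers from the reactant at its lowest located minimum; both levels on geometries from B3LYP-D3(BJ)/def2-SVP. From B3LYP-D3(BJ)/def2-SVP to B3LYP-D3(BJ)/def2-TZVP this step's barrier goes from 25.3 kcal/mol to 26.9 kcal/mol: by +1.6 kcal/mol. The 193 steps of its class computed alike show +1.8 kcal/mol in the median for that change, eight of ten between +1.5 kcal/mol and +2.7 kcal/mol: this step lies inside that span. What carries over to a next step computed alike is the barrier at B3LYP-D3(BJ)/def2-SVP plus the class's median, with an allowance of 0.9 kcal/mol, as an estimate of the barrier at B3LYP-D3(BJ)/def2-TZVP: eight of ten or more of the steps counted came within the allowance. Left as it stands, this step's 25.3 kcal/mol at B3LYP-D3(BJ)/def2-SVP lies 1.6 kcal/mol from its barrier at B3LYP-D3(BJ)/def2-TZVP; adding the median gives 27.1 kcal/mol and leaves 0.2 kcal/mol: within the allowance. This step is itself among the 193 steps counted.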